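`C=C[N:8]=[N+:1]=[N-:5].CCOC(=O)C[C:4]#[CH:2]`

The bonds to be made are N8-C4 and N5-C2, and the one to give up its triple character is C4-C2, in the reaction `C=C[N:8]=[N+:1]=[N-:5].CCOC(=O)C[C:4]#[CH:2]>>C=C[n:8]1[n:1][n:5][cH:2][c:4]1CC(=O)OCC`. The step drawn here, read from left to right, is a 1,3-dipolar cycloaddition of an azide to an alkyne. On the left stand two separate molecules. The first, `C=C[N:8]=[N+:1]=[N-:5]`, is a vinyl azide: a chain of three nitrogens, N8, N1 and N5, drawn with a formal positive charge on the central N1 and a formal negative charge on the terminal N5. N8, the inner end of that chain, carries the vinyl group. The second, `[CH:2]#[C:4]CC(=O)OCC`, is an ethyl ester whose acid chain ends in a terminal alkyne: C2 is the terminal carbon and bears a hydrogen, and C4, the inner alkyne carbon, bears the methylene group that links it to the ester carbonyl. On the right stands one molecule, `C=C[n:8]1[n:1][n:5][cH:2][c:4]1CC(=O)OCC`, a triazole, whose five-membered ring holds three nitrogens and two carbons and carries no formal charge. N8-C4 is one new bond, and it joins the nitrogen bearing the vinyl group to the carbon bearing the methylene group. N5-C2 is the other new bond, and it joins the terminal nitrogen to the terminal carbon. C4-C2, drawn triple in the alkyne, is a ring bond in the product. Throughout this class two molecules become one; both reaction energies are taken between the separate, relaxed molecules of the two sides, the reactant side's energy being taken off the product side's; everything here is at B3LYP-D3(BJ)/def2-SVP in the gas phase, the geometries and harmonic frequencies too. This step's reaction energy: -74.0 kcal/mol in electronic energy, -68.6 kcal/mol with zero-point energy; the correction is +5.4 kcal/mol. Every vibration keeps some energy even at absolute zero, its zero-point energy; two molecules end as one, so free motion has turned into further vibrations, and the product side holds more zero-point energy. Taking every class together, over 22,029 computed steps in which two molecules become one, none larger than 28 non-hydrogen atoms, the median of the corrections is +4.5 kcal/mol and four in five fall between +3.4 kcal/mol and +5.6 kcal/mol; for a step whose class is not counted, that gives: electronic reaction energy plus 4.5 kcal/mol, margin 1.1 kcal/mol. That count is mostly of cycloadditions, though, and a whole class of any kind can lie outside its margin. +4.9 kcal/mol is the median correction of 427 counted steps of this one class; four in five of them lie from +4.3 kcal/mol to +5.3 kcal/mol; this step lies over that range. The finer rule puts the reaction energy with zero-point energy of a further step of the class at its electronic reaction energy plus 4.9 kcal/mol, margin 0.6 kcal/mol (how far that range reaches from its median); what the margin covers is the correction's spread, not the error of a reaction energy. The coarser rule, worked on this step, gives -69.5 kcal/mol where the calculation has -68.6 kcal/mol: 0.9 kcal/mol apart, inside the coarser rule's margin of 1.1 kcal/mol. The class's rule, worked likewise: -74.0 kcal/mol plus 4.9 kcal/mol gives -69.1 kcal/mol, 0.5 kcal/mol from the computed -68.6 kcal/mol, inside the class's margin of 0.6 kcal/mol; of the two the class's rule lands nearer; a step beyond the end of the class's range that lies nearer the median can still lie inside the class's margin, which is that range's longer side.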